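The question is what happens, bond by bond, along the path of the reaction `C[C:7](C)=[O+:2][O-:6].Clc1ccccc1C[OH:8]>>C[C:7](C)([O:2][OH:6])[O:8]Cc1ccccc1Cl`, and where on that path the transition state lies.

Two bonds have to be made, C7-O8 and O6-H8, and one has to be broken, O8-H8. In addition, C7-O2 drops to a single bond. The structures show where these atoms stand. In `C[C:7](C)=[O+:2][O-:6]`, C7 carries two methyl groups and a double bond to O2; O2 bears a positive formal charge and is joined to O6, which bears a negative formal charge. In `Clc1ccccc1C[OH:8]`, O8 carries H8 on one side and, on the other, a methylene group attached to a benzene ring, with a chlorine atom on the neighbouring ring carbon. In `C[C:7](C)([O:2][OH:6])[O:8]Cc1ccccc1Cl`, C7 holds four single bonds, to its two methyl carbons, to O2 and to O8, and the former H8 stands on O6, at the end of the chain C7, O2, O6. H8 therefore moves from O8 to O6, O8 becomes attached to C7, and the ring and its chlorine atom stay as drawn.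

The step drawn here, read from left to right, is a gas-phase addition of the O-H bond of a single water or alcohol molecule across a carbonyl oxide.

The drawing leaves open how the path runs between these structures. The level is B3LYP-D3(BJ)/def2-SVP in the gas phase and the energies are given in electronic energy, unless something else is named; a barrier is counted from the complex of the two partners. By bond order is meant the Wiberg bond order in the IAO basis, by charge the IAO charge.

Look at the bonds C7-O8, O6-H8 and O8-H8: at 4% of the stretch of the path in which the bonds change the electronic energy at B3LYP-D3(BJ)/def2-SVP in the gas phase is 9.4 kcal/mol above the complex of the two partners, with C7-O8 at 2.31 Å (bond order 0.11), O6-H8 at 1.65 Å (0.16), O8-H8 at 1.01 Å (0.71).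

Where does the transition state lie? The transition state lies at 31% of the stretch of the path in which the bonds change.

How far have the bonds come at that point? Judged by how far the bond changes have come at the transition state, 29% on average (under 40% early, over 60% late), the transition state is early; the per cent of the stretch says where it lies on the way, which is another measure.

How high does the transition state stand? The calculation finds a 12.2 kcal/mol barrier in electronic energy above the complex of the two partners at B3LYP-D3(BJ)/def2-SVP in the gas phase. Beside that stands a 12.3 kcal/mol barrier in electronic energy above the complex of the two partners at ωB97M-V/def2-TZVP//B3LYP-D3(BJ)/def2-SVP in the gas phase.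

Do O6-H8 and O8-H8 change together or one after the other? Along the path O6-H8 and O8-H8 change together.

And how do those two compare at the transition state? At the transition state, O6-H8 and O8-H8 are about equally far along.

At what place on the path is each of the three drawn bonds half changed? C7-O8 is half changed at 43% of the stretch of the path in which the bonds change, O6-H8 is half changed at 38% of that stretch, and O8-H8 is half changed at 38% of that stretch.

The path has a single stage.

Return to C7-O8, O6-H8 and O8-H8: at 95% of the stretch of the path in which the bonds change the electronic energy at B3LYP-D3(BJ)/def2-SVP in the gas phase is 17.3 kcal/mol below the complex of the two partners, with C7-O8 at 1.49 Å (bond order 0.88), O6-H8 at 0.98 Å (0.79), O8-H8 at 1.84 Å (0.07).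

The point at 95% of that stretch is not the path's end: its energy stands 6.7 kcal/mol above the minimum at the product end of the path. The step has a reaction energy of -24.0 kcal/mol in electronic energy between the minima at the two ends of the path at B3LYP-D3(BJ)/def2-SVP in the gas phase.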